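A: The structures: `CCC[CH-:9][S@+:7](C)[CH:1](C)[CH3:8]>>CCC[CH2:9][S:7]C.C[CH:1]=[CH2:8]`. The forecaster thought at once of a sulfonium ylide decomposing within one molecule.

B: Read the drawing for me before we go on.

A: C9 bears the formal negative charge and a propyl chain, and it is bonded to S7, which bears the formal positive charge. S7 also holds a methyl group and C1. C1 carries a methyl group and C8, and H8 is bonded to C8. Going to the right, H8-C9 forms, H8-C8 breaks, C1-S7 breaks, and C8-C1 rises to a double bond. As drawn, from left to right, this step is an alpha',beta elimination of a free sulfonium ylide over five centres, the ylide carbon taking the beta hydrogen, giving an alkene and a sulfide.

B: What did the forecaster make of that, with only the drawing to go on?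

A: It reasoned that a reactant with separated charges would give way to two neutral molecules, and it expected the step to run strongly downhill. From that driving force it concluded that the transition state would come early.

B: What would an early saddle point look like to the forecaster?

A: The forecaster expected the C1-S7 bond to be only moderately stretched beyond a normal single bond. It expected H8 to stay closer to C8 than to C9. The forecaster also guessed a length for each of the two breaking bonds.

B: And the height of the barrier?

A: The forecaster argued that lining up the reacting atoms in a cycle would add some cost, and that a proton passing between two carbons should not be cheap. The forecaster guessed a barrier by weighing that cost against the driving force.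

B: Now the calculation. What marks the saddle point of this step?

A: The optimised structure has a single imaginary frequency of 419i cm-1.

B: What moves in that mode?

A: Of the stretching of the three forming and breaking bonds in the imaginary mode, H8-C9 makes up 74%, while of the stretching of the three forming and breaking bonds in the imaginary mode, C1-S7 makes up 8%.

B: Take H8-C8, which breaks.

A: The calculation has H8-C8 at 1.10 Å at the reactant end of the path and H8-C8 at 1.22 Å at the transition state. The forecast of 1.30 Å for H8-C8 came out 0.08 Å too long, which counts as a hit.

B: Now C1-S7, which breaks as well.

A: On the computed path come C1-S7 at 1.91 Å at the reactant end of the path and C1-S7 at 2.37 Å at the transition state. The forecast of 2.25 Å for C1-S7 came out 0.12 Å too short, which counts as a hit.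

B: And H8-C9, the new bond?

A: On this side stand H8-C9 at 1.72 Å and H8-C9 at 1.10 Å at the product end of the path. H8-C9 at the transition state, 1.72 Å, is longer than H8-C8, 1.22 Å.

B: Lengths aside, what do these bonds carry at the saddle point?

A: Bond orders are Wiberg bond orders in the IAO basis and charges are IAO charges, at B3LYP-D3(BJ)/def2-SVP. The saddle point carries H8-C9 with a bond order of 0.25 at the transition state, H8-C8 with a bond order of 0.69 and C1-S7 with a bond order of 0.39. Beside them stands C8-C1 with a bond order of 1.24.

B: How far along does that put each of them?

A: H8-C9 stands at 26% of its change in bond order, and H8-C8 stands at 27% of its change in bond order. H8-C8 and H8-C9 are about equally far along at the transition state. C1-S7 stands at 48% of its change in bond order at the transition state, and C1-S7 is further along than H8-C8 at the transition state. The three forming and breaking bonds have made 34% of their change in bond order on average at the transition state. The structure has a synchronicity of 0.79 at the transition state. The blind forecast that the transition state would be early holds: the saddle point is early.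

B: What happens at the two charged centres of the drawing?

A: The charges on the sulfur run as S7 with a charge of 0.71 e at the reactant end of the path and S7 with a charge of 0.44 e at the transition state. For the ylide carbon the pair is C9 with a charge of -0.64 e at the reactant end of the path and C9 with a charge of -0.46 e at the transition state.

B: That leaves the energies.

A: The level is ωB97M-V/def2-TZVP//B3LYP-D3(BJ)/def2-SVP in the gas phase, the energies are given in free energy (harmonic, 1 M) and a barrier is counted from the reactant at its lowest located minimum, unless something else is named. The step as a whole comes with a reaction energy that comes to -40.0 kcal/mol in free energy (harmonic, 1 M) between the separate, relaxed molecules of the two sides at ωB97M-V/def2-TZVP//B3LYP-D3(BJ)/def2-SVP in the gas phase.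

B: Does a continuum around the molecule move the barrier?

A: At B3LYP-D3(BJ)/def2-SVP, in electronic energy, the SMD (solvation model based on density) continuum model of acetonitrile in place of the gas phase moves the barrier, counted from the reactant at its lowest located minimum, by 0.8 kcal/mol: the two values count as about the same. At B3LYP-D3(BJ)/def2-SVP, in electronic energy, the SMD (solvation model based on density) continuum model of toluene in place of the gas phase moves the barrier, counted from the reactant at its lowest located minimum, by 0.1 kcal/mol: the two values count as about the same.

B: And how high is the barrier itself, across the levels?

A: On the geometries optimised at B3LYP-D3(BJ)/def2-SVP, the saddle point's and those of the minima on both sides, the barrier in free energy (harmonic, 1 M) above the reactant at its lowest located minimum in the gas phase comes to 7.6 kcal/mol at B3LYP-D3(BJ)/def2-SVP, 8.7 kcal/mol at B3LYP-D3(BJ)/6-31G(d), 13.0 kcal/mol at PBE0-D3(BJ)/def2-TZVP, 16.7 kcal/mol at ωB97X-D/def2-TZVP and 17.0 kcal/mol at ωB97M-V/def2-TZVP. The blind forecast of 24.0 kcal/mol for the barrier in free energy (harmonic, 1 M) above the reactant at its lowest located minimum at ωB97M-V/def2-TZVP//B3LYP-D3(BJ)/def2-SVP in the gas phase came out 7.0 kcal/mol too high.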